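`COC(=O)C[N+:7](=[CH2:3])[O-:2].O=C[CH:9]=[CH2:4]`

Start with the drawing. The dipole in all four reactions is `COC(=O)C[N+:7](=[CH2:3])[O-:2]`. C3 is a bare methylene end, double-bonded to N7. N7 carries the formal plus charge, and O2 sits on N7 with the formal minus charge. The third substituent on N7 is a methylene linked to a methyl ester. That arm is the same in every member and holds none of the reacting atoms. The partner is always a terminal alkene: C4 is the bare methylene end, and C9 carries one hydrogen and the group that varies. So the varying group sits directly on a reacting carbon.

Formyl as the worked drawing: `COC(=O)C[N+:7](=[CH2:3])[O-:2].O=C[CH:9]=[CH2:4]>>COC(=O)C[N:7]1[CH2:3][C@H:9](C=O)[CH2:4][O:2]1`. Two bonds form, C3-C9 and O2-C4, and the reacting atoms make a ring of five atoms at the transition state. C3-N7 drops to a single bond, and C9-C4 drops to a single bond. In the drawn product the ring runs N7, C3, C9, C4, O2 and back to N7, with the group on C9 between the two ring carbons.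

The formyl partner is `[CH2:4]=[CH:9]C=O`. The other three differ only in the group on C9: `[CH2:4]=[CH:9][Se]C` for methylseleno, `[CH2:4]=[CH:9]OC` for methoxy and `[CH2:4]=[CH:9][N+](=O)[O-]` for nitro. As drawn they fall into two pairs. Formyl and nitro each join C9 through an atom with a double bond to oxygen, a carbon in formyl and a positively charged nitrogen in nitro. Methoxy and methylseleno each join C9 through a two-bonded atom, oxygen or selenium, that carries a methyl group.

What can the structures alone say about the barriers? The forecaster reasoned that the barriers would go by how the group on C9 tunes the alkene. It reasoned that O2 going to C4 would suit an alkene made electron-poor by its group. The empty orbital of such an alkene should concentrate on C4 and should pair there with the nitrone oxygen. The forecaster judged nitro the strongest acceptor of the set and expected the lowest barrier from it. The formyl member should come next because the forecaster thought formyl a clear acceptor with a weaker pull than nitro. The forecaster thought that methylseleno and methoxy would be donors mismatched with this bond pairing, and it expected higher barriers from both. A donor would push the weight of the empty orbital onto C9, the opposite of what the pairing would want. The forecaster judged methylseleno a much weaker donor than methoxy and expected its large selenium to lower the empty orbital of the alkene. The methylseleno member should therefore be easier than the methoxy member, and the methoxy member should be the highest of the four.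

Convention for my later self: unless the sentence names something else, read every energy as electronic energy at ωB97M-V/def2-TZVP on geometries from B3LYP-D3(BJ)/def2-SVP in the gas phase and every barrier as measured from the separated molecules.

The blind forecast that the barriers would rise in the order the nitro member, the formyl member, the methylseleno member and the methoxy member holds: in rising order of the barrier in electronic energy above the separated molecules at ωB97M-V/def2-TZVP//B3LYP-D3(BJ)/def2-SVP in the gas phase: the nitro member, 2.7 kcal/mol; the formyl member, 3.8 kcal/mol; the methylseleno member, 10.8 kcal/mol; the methoxy member, 16.6 kcal/mol. The whole series spans a range of 13.9 kcal/mol between the lowest and the highest value of the barrier in electronic energy above the separated molecules at ωB97M-V/def2-TZVP//B3LYP-D3(BJ)/def2-SVP in the gas phase in the series.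

Now the energy of the ring closure itself. The formyl partner comes with a reaction energy of -33.9 kcal/mol in electronic energy between the separate, relaxed molecules of the two sides at ωB97M-V/def2-TZVP//B3LYP-D3(BJ)/def2-SVP in the gas phase for the formyl member. For the selenium partner the calculation assigns a reaction energy of -34.7 kcal/mol in electronic energy between the separate, relaxed molecules of the two sides at ωB97M-V/def2-TZVP//B3LYP-D3(BJ)/def2-SVP in the gas phase for the methylseleno member. The methoxy partner ends at a reaction energy of -32.9 kcal/mol in electronic energy between the separate, relaxed molecules of the two sides at ωB97M-V/def2-TZVP//B3LYP-D3(BJ)/def2-SVP in the gas phase for the methoxy member. Last in my list stands a reaction energy of -37.2 kcal/mol in electronic energy between the separate, relaxed molecules of the two sides at ωB97M-V/def2-TZVP//B3LYP-D3(BJ)/def2-SVP in the gas phase for the nitro member.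

Does the reaction energy go along with the barrier here?

Among the four members, in every pair that differs in both, the lower barrier in electronic energy above the separated molecules at ωB97M-V/def2-TZVP//B3LYP-D3(BJ)/def2-SVP in the gas phase goes with the lower reaction energy between the separate, relaxed molecules of the two sides; in two further pairs the barrier differs though the reaction energy does not.

Next, the forming bonds at the transition state. For the new carbon-carbon bond, in rising order of the length of C3-C9 at the transition state: the methoxy member, 2.15 Å; the methylseleno member, 2.20 Å; the nitro member, 2.27 Å; the formyl member, 2.32 Å.

Does the C3-C9 distance go along with the barrier?

Among the four members, in five of the six pairs that differ in both, the lower barrier in electronic energy above the separated molecules at ωB97M-V/def2-TZVP//B3LYP-D3(BJ)/def2-SVP in the gas phase goes with the longer C3-C9 distance at the transition state, in the other one with the shorter.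

O2-C4 is the other forming bond. Here, in rising order of the length of O2-C4 at the transition state: the formyl member, 1.89 Å; the nitro member, 1.94 Å; the methylseleno member, 2.10 Å; the methoxy member, 2.15 Å.

Does the O2-C4 distance go along with the barrier?

Among the four members, in five of the six pairs that differ in both, the lower barrier in electronic energy above the separated molecules at ωB97M-V/def2-TZVP//B3LYP-D3(BJ)/def2-SVP in the gas phase goes with the shorter O2-C4 distance at the transition state, in the other one with the longer.

Now how far these bonds have come, and how evenly. A note on the measure: the bond orders are of Wiberg's kind, in the IAO basis, at B3LYP-D3(BJ)/def2-SVP. The transition state is early in all four members. On average the two forming bonds stand at 39% of their change in bond order at the transition state of the methoxy member, and on average the two forming bonds stand at 39% of their change in bond order at the transition state of the formyl member. On average the two forming bonds stand at 37% of their change in bond order at the transition state of the nitro member, and on average the two forming bonds stand at 37% of their change in bond order at the transition state of the methylseleno member. For evenness, the optimised structures give a synchronicity of 0.77 at the transition state of the formyl member and a synchronicity of 0.83 at the transition state of the nitro member. The two partners joined through oxygen and selenium have a synchronicity of 0.93 at the transition state of the methoxy member and a synchronicity of 0.98 at the transition state of the methylseleno member. C3-C9 and O2-C4 are about equally far along at the transition state of the methylseleno member.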